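Consider what the drawings offer. In `C[Si](C)(C)[C:2](=[O:3])[CH:7]=[C:4]=[O:10]` a trimethylsilyl group sits on C2, the carbon that bears the acyl oxygen O3. C2 is joined through C7, which bears a hydrogen, to the ketene carbon C4, and C4 carries O10. In `CO[C:8]#[CH:1]` a methoxy group sits on C8 of the triple bond, and C1 at the other end bears a hydrogen. The four-atom chain from O3 to C4 has two termini and the alkyne has two carbons, so the partners can be joined in two ways.

On the substituted carbon at ketene carbon path, `C[Si](C)(C)[C:2](=[O:3])[CH:7]=[C:4]=[O:10].CO[C:8]#[CH:1]>>CO[c:8]1[c:4](=[O:10])[cH:7][c:2]([Si](C)(C)C)[o:3][cH:1]1`, O3-C1 forms and C4-C8 forms, which gives `CO[c:8]1[cH:1][o:3][c:2]([Si](C)(C)C)[cH:7][c:4]1=[O:10]`. Here C8, with its methoxy group, stands next to C4 in the ring, and C1 stands between C8 and O3. On the substituted carbon at acyl oxygen path, `C[Si](C)(C)[C:2](=[O:3])[CH:7]=[C:4]=[O:10].CO[C:8]#[CH:1]>>CO[c:8]1[o:3][c:2]([Si](C)(C)C)[cH:7][c:4](=[O:10])[cH:1]1`, O3-C8 forms and C4-C1 forms, which gives `CO[c:8]1[cH:1][c:4](=[O:10])[cH:7][c:2]([Si](C)(C)C)[o:3]1`. Here C8 bears both the methoxy group and the ring bond to O3, and C1 stands between C8 and C4. Each product as drawn holds a six-membered ring, and in each the trimethylsilyl group stands on the ring carbon next to the ring oxygen.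

The forecaster reasoned that C4 would be the electrophilic site of the ketene and that O3 would be its nucleophilic terminus. It reasoned that the methoxy group would push electron density onto C1 and that C8 would be able to carry positive charge. The forecaster expected that C1 would attack C4 on the acyl oxygen path, and that the methoxy oxygen would stabilize the cationic character at C8 until O3 closed onto it. Every electronic demand would then be matched. The forecaster argued that the rival path would force C8 to bond to C4 and would leave the bare terminal carbon C1 to carry the positive charge. The forecaster expected that the substituted carbon at acyl oxygen path would have the lower barrier, and it guessed a definite gap between the two.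

Energies are given in electronic energy at ωB97M-V/def2-TZVP//B3LYP-D3(BJ)/def2-SVP in the gas phase, unless something else is named, and a barrier is counted from the separated molecules. On the direction, the blind forecast that the substituted carbon at acyl oxygen path would have the lower barrier holds: the barrier in electronic energy above the separated molecules at ωB97M-V/def2-TZVP//B3LYP-D3(BJ)/def2-SVP in the gas phase on the substituted carbon at acyl oxygen path, 10.4 kcal/mol, is lower than that on the substituted carbon at ketene carbon path, 24.7 kcal/mol. The blind forecast of 8.0 kcal/mol for the gap by which the substituted carbon at acyl oxygen path would lie below the other, both barriers taken in electronic energy above the separated molecules at ωB97M-V/def2-TZVP//B3LYP-D3(BJ)/def2-SVP in the gas phase, came out 6.3 kcal/mol too small.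

How far have the new bonds come at each transition state? For this question, by bond order is meant the Wiberg bond order in the IAO basis, at B3LYP-D3(BJ)/def2-SVP. Take the pairing of O3 with C1 and of C4 with C8. O3-C1 has covered 20% of the way to its product bond order at the transition state of the substituted carbon at ketene carbon path, and C4-C8 has covered 27% of the way to its product bond order. The other pairing joins O3 to C8 and C4 to C1. O3-C8 has covered 3% of the way to its product bond order at the transition state of the substituted carbon at acyl oxygen path, and C4-C1 has covered 27% of the way to its product bond order. C4-C1 is further along than O3-C8 at the transition state of the substituted carbon at acyl oxygen path. As for the place of each saddle point along its path, the transition state is early in both paths.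

The verdict on the two routes can now be stated. The substituted carbon at acyl oxygen path is favoured over the substituted carbon at ketene carbon path, of the paths computed. In numbers, the barrier in electronic energy above the separated molecules at ωB97M-V/def2-TZVP//B3LYP-D3(BJ)/def2-SVP in the gas phase of the substituted carbon at ketene carbon path lies 14.3 kcal/mol above that of the substituted carbon at acyl oxygen path.

The two saddle points can also be placed next to each other, first by progress and then by synchronicity. The mean share of their change in bond order that the two forming bonds have made at the transition state of the substituted carbon at ketene carbon path, 23%, is larger than that at the transition state of the substituted carbon at acyl oxygen path, 15%. The synchronicity at the transition state of the substituted carbon at acyl oxygen path, 0.19, is smaller than that at the transition state of the substituted carbon at ketene carbon path, 0.84.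

Turning from the saddle points to the products, the reaction energy in electronic energy between the separate, relaxed molecules of the two sides at ωB97M-V/def2-TZVP//B3LYP-D3(BJ)/def2-SVP in the gas phase on the substituted carbon at acyl oxygen path, -74.7 kcal/mol, is lower than that on the substituted carbon at ketene carbon path, -65.1 kcal/mol. A second pair of barriers stands beside the first: the barrier in electronic energy above the separated molecules at B3LYP-D3(BJ)/def2-SVP in the gas phase on the substituted carbon at ketene carbon path, 16.6 kcal/mol, is higher than that on the substituted carbon at acyl oxygen path, 3.1 kcal/mol.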